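I start with the drawing. My reactant is `CC/[CH:2]=[CH:4]/[O:9][CH2:8]/[CH:6]=[CH:3]/C`. C2 carries an ethyl group. C3 carries a methyl group. C2 is double-bonded to C4, and C4 is bonded to O9. O9 is bonded to C8, which is a methylene carbon. C8 is bonded to C6, and C6 is double-bonded to C3. Both double bonds are drawn trans. The chain C2, C4, O9, C8, C6, C3 holds six atoms, and I note that its two ends carry the two alkyl groups.

What must change? C2-C3 forms. O9-C8 breaks. C4-O9 rises to a double bond, and C8-C6 rises to a double bond. C2-C4 drops to a single bond, and C6-C3 drops to a single bond. The six atoms of the chain form a ring at the transition state. I now have the product skeleton: an aldehyde group at C4, a vinyl group at C3, and new stereocentres at C2 and C3.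

Where is the fork? The bonds are the same on both paths. The difference lies in the name of the ring shape: boat on one path, chair on the other. The boat path leads to `[CH2:8]=[CH:6][C@H:3](C)[C@@H:2]([CH:4]=[O:9])CC`. The chair path leads to `[CH2:8]=[CH:6][C@@H:3](C)[C@@H:2]([CH:4]=[O:9])CC`. These two differ in relative configuration at C2 and C3.

What would one expect from the structures alone? The forecaster reasoned that the chair would place the ethyl and methyl groups pseudoequatorial at almost no expense. The forecaster pictured the boat with its two alkene fragments eclipsed across the forming and breaking bonds. The forecaster judged that nothing in these structures would favour the boat. The forecaster argued that the alkyl groups would have more to lose in the boat than in an unsubstituted parent. The forecaster expected that the chair path would have the lower barrier. The forecaster expected a gap somewhat wider than that of the unsubstituted parent.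

For the energies, barriers are counted from the reactant at its lowest located minimum; unless something else is named they are given in electronic energy, in the gas phase, at ωB97M-V/def2-TZVP//B3LYP-D3(BJ)/def2-SVP. Concerning the order of the two paths, the blind forecast that the chair path would have the lower barrier holds: the barrier in electronic energy above the reactant at its lowest located minimum at ωB97M-V/def2-TZVP//B3LYP-D3(BJ)/def2-SVP in the gas phase on the chair path, 32.4 kcal/mol, is lower than that on the boat path, 37.0 kcal/mol. The blind forecast of 4.5 kcal/mol for the gap by which the chair path would lie below the other, both barriers taken in electronic energy above the reactant at its lowest located minimum at ωB97M-V/def2-TZVP//B3LYP-D3(BJ)/def2-SVP in the gas phase, came out 0.1 kcal/mol too small, which counts as a hit.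

Now I go inside each transition state. By bond order is meant the Wiberg bond order in the IAO basis, by charge the IAO charge, at B3LYP-D3(BJ)/def2-SVP. I take the boat path. Its saddle point has C2-C3 at 2.48 Å and O9-C8 at 2.06 Å at the boat transition state. On progress, O9-C8 is further along than C2-C3 at the boat transition state. Then the chair path. Its saddle point has C2-C3 at 2.39 Å and O9-C8 at 1.99 Å at the chair transition state. I ask the same question of progress here, and at the chair transition state, C2-C3 is less advanced than O9-C8.

I set the two saddle points side by side. C2-C3 at the chair transition state, 2.39 Å, is shorter than that bond at the boat transition state, 2.48 Å, and O9-C8 at the boat transition state, 2.06 Å, is longer than that bond at the chair transition state, 1.99 Å. Where do they stand along the path? The transition state is central in both paths. I turn to the charges on the atoms of the two breaking and forming bonds. The two paths are about the same in the charge on C2, the charge on O9, the charge on C8 and the charge on C3, all at the transition state. What about the two product sides? The reaction energy in electronic energy between the separate, relaxed molecules of the two sides at ωB97M-V/def2-TZVP//B3LYP-D3(BJ)/def2-SVP in the gas phase on the boat path, -15.0 kcal/mol, and that on the chair path, -14.8 kcal/mol, are about the same.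

I commit to the verdict now. The chair path is favoured over the boat path, of the paths computed. In numbers, the barrier in electronic energy above the reactant at its lowest located minimum at ωB97M-V/def2-TZVP//B3LYP-D3(BJ)/def2-SVP in the gas phase of the chair path lies 4.6 kcal/mol below that of the boat path. One more look at the same two saddle points: the barrier in electronic energy above the reactant at its lowest located minimum at B3LYP-D3(BJ)/def2-SVP in the gas phase on the boat path, 30.2 kcal/mol, is higher than that on the chair path, 26.9 kcal/mol.

Does the barrier go along with the O9-C8 distance at the transition state?

In this pair the lower barrier in electronic energy above the reactant at its lowest located minimum at ωB97M-V/def2-TZVP//B3LYP-D3(BJ)/def2-SVP in the gas phase goes with the shorter O9-C8 distance at the transition state.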